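In `[H]/N=[CH:1]\[O:2][C:6](/C=N/[H])=[N:5]/[H]>>[H]/N=[CH:1]\[NH:5][C:6](/C=N/[H])=[O:2]` the bond to be made is C1-N5 and the bond to be broken is C1-O2. In this step, as in every member of its class, a carbon-nitrogen bond forms, a carbon-oxygen bond breaks, a carbon-oxygen single bond becomes a double bond and a carbon-nitrogen double bond becomes a single bond; the members are steps that start from one molecule, all from two public data sets and recomputed here. Of a structure only the changing bonds, and which of them have an atom in common, decide on membership; 9 non-hydrogen atoms is the largest member's size. The reactant `[H]/N=[CH:1]\[O:2][C:6](/C=N/[H])=[N:5]/[H]` is a neutral, acyclic molecule of seven non-hydrogen atoms, with no formal charge on any atom. O2 links C1 and C6 by two single bonds. C1 carries one hydrogen and a double bond to an unlabelled nitrogen, which bears a hydrogen of its own. C6 carries O2, a double bond to N5, and a one-carbon side group that bears one hydrogen and is doubly bonded to a further nitrogen, which also bears a hydrogen. N5 bears one hydrogen and, as drawn, has C6 as its sole neighbour among the heavy atoms. O2 and N5 are the two atoms that flank C6, and C1, with its hydrogen and its doubly bonded nitrogen, passes from the one to the other. At the saddle point the reacting atoms C1, O2, C6 and N5 form a ring of four atoms. The product `[H]/N=[CH:1]\[NH:5][C:6](=[O:2])/C=N/[H]` has C1-N5 as its new bond. In it, C6-O2 has risen to a double bond and C6-N5 has dropped to a single bond, while N5 bears C1, C6 and its hydrogen, and O2 bears C6 alone. Gas phase, electronic energies, barriers from the minimum at the reactant end of the path; the geometries come from B3LYP-D3(BJ)/def2-SVP. The barrier of this step: 35.7 kcal/mol at B3LYP/def2-SVP; 35.3 kcal/mol at B3LYP-D3(BJ)/def2-SVP; the move, -0.4 kcal/mol. For that change the class's median is -0.5 kcal/mol over 50 steps computed alike; eight of ten lie between -1.0 kcal/mol and -0.1 kcal/mol; this step lies inside that span. A small median move, -0.5 kcal/mol: the allowance is what to mind; for a next step computed alike expect the barrier at B3LYP-D3(BJ)/def2-SVP within 0.5 kcal/mol of its barrier at B3LYP/def2-SVP plus the class's median: eight of ten or more of the counted steps lay inside. Left as it stands, this step's 35.7 kcal/mol at B3LYP/def2-SVP lies 0.4 kcal/mol from its barrier at B3LYP-D3(BJ)/def2-SVP; with the median added the sum reads 35.2 kcal/mol and misses by 0.1 kcal/mol: within the allowance. This step is one of the 50 steps counted.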